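`C[C:3]1=[C:5](c2ccoc2)[CH2:6]O[CH2:4]1>>C[c:3]1[c:5](-c2ccoc2)[cH:6]o[cH:4]1.[H][H]`

`C[C:3]1=[C:5](Oc2ccccc2)[CH2:6]O[CH2:4]1>>C[c:3]1[c:5](Oc2ccccc2)[cH:6]o[cH:4]1.[H][H]`

One class holds both reactions shown: taken from left to right as drawn, either one is a loss of dihydrogen from a five-membered ring (a 1,4-elimination across the ring).

The single change between the two structures is the group on C5: the 3-furyl member carries a 3-furyl ring there, bound through a ring carbon, and the phenoxy member carries a phenoxy group, bound through its oxygen. On the left-hand side of each reaction stands one molecule, a five-membered ring with one oxygen atom and one carbon-carbon double bond. On the right-hand side stand two molecules, a furan ring and dihydrogen. In both members the right-hand side has the new bond H6-H4, and the bonds H6-C6 and C4-H4 are gone. C6 and C4 are the two carbons bound to the ring oxygen. In the ring of the right-hand side, written with alternating bonds, C6-C5 gains double-bond character, C3-C4 gains double-bond character, and C5-C3 drops to a single bond. The changed group stands on C5 on both sides, so it sits on an atom whose ring bonds change. C5 is next to C6, which gives up H6, and C4, which gives up H4, lies beyond C3.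

Which member has the lower, that is the more negative, reaction energy is said only for differences above 1.0 kcal/mol; the four numbers rest on the structures optimised in the gas phase; the level B3LYP-D3(BJ)/def2-SVP and electronic energy are common to the four reaction energies; both reaction energies are defined alike: the difference between the separate, relaxed molecules of the two sides, with the left-hand side subtracted.

The reaction energies in the gas phase are 14.3 kcal/mol (the 3-furyl member) and 15.5 kcal/mol (the phenoxy member): the 3-furyl member is lower in reaction energy by 1.2 kcal/mol.

In a conductor-like polarizable continuum model of acetonitrile the reaction energy of the 3-furyl member is 14.4 kcal/mol and that of the phenoxy member 15.8 kcal/mol; the two differ by 1.4 kcal/mol, with the 3-furyl member the lower.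

On paper, the phenoxy member's reaction forwards and the 3-furyl member's backwards add up to an exchange, whose energy is the phenoxy member's reaction energy less the 3-furyl member's.

From the gas phase to the conductor-like model of acetonitrile, +0.1 kcal/mol is the shift of the 3-furyl member's reaction energy and +0.3 kcal/mol that of the phenoxy member's; the difference reads +1.2 kcal/mol in the gas phase and +1.4 kcal/mol in the conductor-like model of acetonitrile and so changes by 0.2 kcal/mol.

For this class the count runs over 213 pairs, which draw on 178 reactions: a pair's difference changes by a median of 0.1 kcal/mol, against 1.1 kcal/mol for a reaction energy alone, both as sizes; in eight pairs out of ten the change is 0.3 kcal/mol or less; 88 pairs can be ranked in the gas phase, and in the conductor-like model of acetonitrile the ranking is unchanged in 82, reversed in none and lost, as too close, in 6; this pair is part of that count.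

Given a further pair from this class, carry the difference in the gas phase over unchanged; eight times out of ten the difference in the conductor-like model of acetonitrile lies within 0.3 kcal/mol of that; of the 88 ranked pairs the ranking survives in 82; single reaction energies are shifted at least twice as much, 1.1 kcal/mol against 0.1 kcal/mol in the median; the accuracy of the continuum model is not what these counts test.

Held against that rule, this pair's difference changes by 0.2 kcal/mol, within the rule's 0.3 kcal/mol; in the gas phase as in the conductor-like model of acetonitrile, the lower reaction energy belongs to the 3-furyl member.

How often such an estimate holds was counted on some computed cases of the class; for further cases it may hold less often.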